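In the reactant, `CS[C:8]([N-:7][N+:3]#[C:5]C)=[O:6]`, C5 carries a methyl group and is drawn with a triple bond to N3, which holds a formal positive charge. N3 is joined to N7, which holds a formal negative charge, and N7 is joined to C8. This carbon belongs to a carbonyl group with O6 as its oxygen, and it also bears a methylthio group. The whole change as drawn is `CS[C:8]([N-:7][N+:3]#[C:5]C)=[O:6]>>CS[c:8]1[n:7][n:3][c:5](C)[o:6]1`. As drawn, from left to right, this step is a ring closure of an N-acyl nitrile imine to a 1,3,4-oxadiazole.

The chain C5, N3, N7, C8, O6 holds five atoms, so a bond between its two ends closes a five-membered ring. One bond forms, C5-O6, and none is drawn as broken. The methyl group stays on C5 and the methylthio group stays on C8. C5-N3 is drawn triple in the reactant, C8-O6 double and N7-C8 single; in the product `CSc1nnc(C)o1` all three are ring bonds.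

How high is the saddle point on the way to that ring? How does the number for one saddle point move when the level of theory is exchanged on fixed geometries? And where does the step lead?

A barrier needs a zero and a level. The level is ωB97M-V/def2-TZVP//B3LYP-D3(BJ)/def2-SVP in the gas phase and the energies are given in electronic energy, unless something else is named; a barrier is counted from the minimum at the reactant end of the path. This step carries a 5.2 kcal/mol barrier in electronic energy above the minimum at the reactant end of the path at ωB97M-V/def2-TZVP//B3LYP-D3(BJ)/def2-SVP in the gas phase.

That figure is one of several for the same saddle point. Here the structures stay fixed and the method for the energy is exchanged. On the geometries optimised at B3LYP-D3(BJ)/def2-SVP, the saddle point's and those of the minima on both sides, the barrier in electronic energy above the minimum at the reactant end of the path in the gas phase comes to 7.7 kcal/mol at B3LYP-D3(BJ)/def2-SVP, 8.2 kcal/mol at M06-2X/6-311+G(d,p), 6.7 kcal/mol at PBE0-D3(BJ)/def2-TZVP, 6.9 kcal/mol at ωB97X-D/6-311+G(d,p) and 5.2 kcal/mol at ωB97M-V/def2-TZVP. Each of these five figures belongs to one saddle point and one pair of minima. Two of them can be set against the method that produced the geometries. Going from B3LYP-D3(BJ)/def2-SVP to M06-2X/6-311+G(d,p)//B3LYP-D3(BJ)/def2-SVP, in electronic energy in the gas phase, moves the barrier, counted from the minimum at the reactant end of the path, by 0.5 kcal/mol, which counts as about the same. Going from B3LYP-D3(BJ)/def2-SVP to ωB97X-D/6-311+G(d,p)//B3LYP-D3(BJ)/def2-SVP, in electronic energy in the gas phase, moves the barrier, counted from the minimum at the reactant end of the path, by 0.7 kcal/mol, which counts as about the same.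

There remains the end of the path. The step ends with a reaction energy of -36.3 kcal/mol in electronic energy between the minima at the two ends of the path at ωB97M-V/def2-TZVP//B3LYP-D3(BJ)/def2-SVP in the gas phase. The path shows a reaction energy of -26.8 kcal/mol in electronic energy between the minima at the two ends of the path at B3LYP-D3(BJ)/def2-SVP in the gas phase.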